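Which groups sit on the reacting atoms of `S(c1[nH]ncn1)C[C@H]1O[C@@H](OC[CH:4]=[CH2:6])[C@H](O)[C@@H]1O.c1cc(ccc1[C:2]#[N+:7][O-:1])F>>[C@H]1([C@@H]([C@H](O[C@H]1OC[C@H:4]1[CH2:6][C:2](c2ccc(cc2)F)=[N:7][O:1]1)CSc1ncn[nH]1)O)O`? In the substrate, C6 is a methylene end and C4 carries a methylene group joined through oxygen to a carbon of the sugar ring. In the fluorophenyl nitrile oxide, C2 bears the fluorophenyl ring and is triple-bonded to N7. N7 carries O1, with a positive formal charge on N7 and a negative one on O1.

The reaction is a cycloaddition of a nitrile oxide to a terminal alkene.

Which bonds change in the drawing? C6-C2 forms, C4-O1 forms, and C6-C4 falls to a single bond. In the product, C2-N7 is drawn as a double bond. The product holds a new five-membered ring.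

What would one expect from these structures? Carbon-carbon bonding should run ahead of carbon-oxygen bonding. The forecaster reasoned that the forming bond at C6 would be the shorter one, because the nitrile carbon was the softer end with the larger frontier orbital coefficient and C6 was unhindered. The forecaster argued that C4-O1 would stay further out, because C4 carried the allylic group and the oxygen orbital was more contracted. The forecaster reasoned that the alkene was unactivated and that the fluorine would hardly change the dipole. It thought that dispersion contact between the aryl ring and the sugar would lower the transition state. A neural network potential named OrbMol v2 produced the energies and coordinates. The potential aims to copy ωB97M-V/def2-TZVPD. Geometries and energies both carry a correction from a small network taught on similar steps at the potential's target DFT level.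

How long are the new bonds at the saddle point? The optimised structure has 2.22 Å for C6-C2 and 2.23 Å for C4-O1 in the transition structure.

The guess of 2.22 Å for C6-C2 was right to the printed digit.

The guess of 2.42 Å for C4-O1 was 0.19 Å too long.

Now the bonds themselves. GFN2-xTB supplied both the charges and the Wiberg bond orders. The transition state has C6-C2 with a bond order of 0.25 in the transition structure and C4-O1 with a bond order of 0.19. The bonds present in the reactants stand at C6-C4 with a bond order of 1.70, C2-N7 with a bond order of 2.06 and N7-O1 with a bond order of 1.39.

Which partner gives electrons? The substrate has given up electron density at the saddle point, and the fluorophenyl nitrile oxide has taken up electron density at the saddle point.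

How high does the barrier lie? Energies are gas-phase electronic energy, counted from the separated molecules. The computation yields a barrier of 12.1 kcal/mol. One initial conformer underlies the barrier.

The blind forecast of 10.0 kcal/mol for the barrier proved 2.1 kcal/mol too low.

And the product side? The step comes out with a reaction energy of -53.8 kcal/mol, between the separate, relaxed molecules of the two sides.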